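`CC[S+:3]([CH2:5][CH3:1])[CH-:7]c1c(F)c(F)c(F)c(F)c1F>>[CH2:1]=[CH2:5].CC[S:3][CH2:7]c1c(F)c(F)c(F)c(F)c1F`

`CC[S+:3]([CH2:5][CH3:1])[CH-:7]c1ccncc1>>[CH2:1]=[CH2:5].CC[S:3][CH2:7]c1ccncc1`

Each of the two reactions drawn here, read from left to right, is an alpha',beta elimination of a free sulfonium ylide over five centres, the ylide carbon taking the beta hydrogen, giving an alkene and a sulfide.

The one change between the two structures is the ring on C7: the pentafluorophenyl member carries a benzene ring with fluorine on all five free ring carbons, and the 4-pyridyl member carries a pyridine ring joined through the carbon opposite its nitrogen. That ring sits directly on C7, an atom that gains a bond in the reaction. Everything else in the drawing is the same in both. Each starting material is a sulfonium ylide: S3 carries the formal plus charge, and C7 carries the formal minus charge and one hydrogen. S3 holds three carbon groups: C7 and two ethyl groups. One ethyl group does the work: C5 is its carbon on S3, and C1 is its methyl carbon, which holds H1. The other ethyl group stays untouched. In both members, H1-C7 forms, H1-C1 breaks, C5-S3 breaks and C1-C5 rises to a double bond. The products carry neither formal charge. One product is ethene, built from C1 and C5, and it is the same molecule for both members. The other is a sulfide: S3 holds the untouched ethyl group and C7, and C7 is now a methylene carbon bearing the former H1 and the ring of its member.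

The numbers compared are barriers at B3LYP-D3(BJ)/def2-SVP in the gas phase; either member's barrier starts from the reactant at its lowest located minimum; both kinds of energy are computed on one set of geometries, optimised at B3LYP-D3(BJ)/def2-SVP, with the harmonic frequencies from there; two barriers that lie 1.0 kcal/mol or less apart count as too close to call; for the free energies every molecule counts as an ideal gas at 1 atm and 298.15 K. For the pentafluorophenyl member the barrier in electronic energy is 13.8 kcal/mol, for the 4-pyridyl member it is 15.3 kcal/mol; between the two lies a gap of 1.5 kcal/mol, the pentafluorophenyl member being the lower. In free energy the barrier is 11.9 kcal/mol for the pentafluorophenyl member and 13.3 kcal/mol for the 4-pyridyl member: the two lie 1.4 kcal/mol apart, and the pentafluorophenyl member has the lower barrier. The pentafluorophenyl member's barrier moves by -1.9 kcal/mol from electronic energy to free energy, the 4-pyridyl member's by -2.0 kcal/mol; the 4-pyridyl member's barrier less the pentafluorophenyl member's makes a gap of +1.5 kcal/mol before the change and of +1.4 kcal/mol after, a move of 0.1 kcal/mol. For the 40 pairs counted in this class, which 33 reactions make up, a gap moves by 0.4 kcal/mol in the median where a barrier moves by 2.1 kcal/mol (sizes alone), and by 0.8 kcal/mol or less in eight pairs of ten; where the gap is called in electronic energy, in 24 pairs, the order holds in free energy in 21, turns in none and is too close to call in 3; the count takes in this pair too. Where a further pair of the class comes in, take the gap in electronic energy as the estimate of the gap in free energy, usually to within 0.8 kcal/mol; a single barrier is another matter: its median move, 2.1 kcal/mol, is at least twice the gap's, 0.4 kcal/mol; these numbers leave aside how near the harmonic treatment comes to the truth. With 0.1 kcal/mol, the move of this pair's gap lies within the allowance of 0.8 kcal/mol; and the order stands: the lower barrier is the pentafluorophenyl member's in electronic energy and in free energy.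

How often such an estimate holds was counted on some computed cases of the class; for further cases it may hold less often.

On the same geometries the more reliable ωB97M-V/def2-TZVP gives electronic barriers of 23.1 kcal/mol for the pentafluorophenyl member and 25.1 kcal/mol for the 4-pyridyl member.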